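What sits on the reacting atoms, as drawn? The reaction is `C[C:3]([CH3:5])=[CH:7]/[C:1](C)=[N:6]/c1ccco1>>C[C:3](=[CH2:5])/[CH:7]=[C:1](/C)[NH:6]c1ccco1`. On the left, C5 is a methyl carbon on C3, and C3 carries a further methyl group and a double bond to C7. C7 bears one hydrogen and is joined to C1. C1 holds another methyl group and a double bond to N6, and N6 carries a furan ring, attached through the ring carbon next to the ring oxygen. Read along the chain, C5 and N6 are the two ends of C5, C3, C7, C1, N6.

What has to change to reach the right-hand side? H5 must leave C5 and end up on N6: the H5-C5 bond breaks and the H5-N6 bond forms. C5-C3 rises to a double bond, and so does C7-C1. C3-C7 drops to a single bond, and so does C1-N6. As drawn, from left to right, this step is a [1,5] sigmatropic shift of hydrogen from a methyl group, cis to the imine carbon and facing the lone pair of nitrogen, to the nitrogen of a 1-azadiene, giving a dienamine.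

A drawing carries no energy, so what has to be known next? The saddle point and the minima on both sides were optimised at B3LYP-D3(BJ)/def2-SVP, and every other level is a single point on those geometries. How high is the barrier to this hydrogen shift, and how much does that number depend on the level chosen? Can one figure be quoted for it with no level attached? The setting, unless another is named: electronic energy, B3LYP-D3(BJ)/def2-SVP, the gas phase, with a barrier measured from the reactant at its lowest located minimum.

Start with the differences, one level at a time. What happens when the basis set alone is exchanged? From B3LYP-D3(BJ)/def2-SVP to B3LYP-D3(BJ)/6-31G(d)//B3LYP-D3(BJ)/def2-SVP the barrier, counted from the reactant at its lowest located minimum, rises by 3.7 kcal/mol; both barriers are in electronic energy in the gas phase. What happens when another functional comes in, on another basis set? From B3LYP-D3(BJ)/def2-SVP to PBE0-D3(BJ)/def2-TZVP//B3LYP-D3(BJ)/def2-SVP the barrier, counted from the reactant at its lowest located minimum, falls by 1.4 kcal/mol; both barriers are in electronic energy in the gas phase. A third single point remains to be asked about, and from B3LYP-D3(BJ)/def2-SVP to ωB97M-V/def2-TZVP//B3LYP-D3(BJ)/def2-SVP the barrier, counted from the reactant at its lowest located minimum, rises by 1.5 kcal/mol; both barriers are in electronic energy in the gas phase.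

A difference says nothing of the height itself, so what are the barriers? On the geometries optimised at B3LYP-D3(BJ)/def2-SVP, the saddle point's and those of the minima on both sides, the barrier in electronic energy above the reactant at its lowest located minimum in the gas phase comes to 27.2 kcal/mol at B3LYP-D3(BJ)/def2-SVP, 30.9 kcal/mol at B3LYP-D3(BJ)/6-31G(d), 25.8 kcal/mol at PBE0-D3(BJ)/def2-TZVP and 28.7 kcal/mol at ωB97M-V/def2-TZVP.

The same question applies to the other end of the path: how does the product stand against the reactant, and what does each level say of it? For the level of the geometries, the calculation arrives at a reaction energy of 7.3 kcal/mol at B3LYP-D3(BJ)/def2-SVP in the gas phase, in electronic energy, between the reactant and the product, each at its lowest located minimum. Next comes a reaction energy of 11.0 kcal/mol at B3LYP-D3(BJ)/6-31G(d)//B3LYP-D3(BJ)/def2-SVP in the gas phase, in electronic energy, between the reactant and the product, each at its lowest located minimum. Beside it stand a reaction energy of 5.9 kcal/mol at PBE0-D3(BJ)/def2-TZVP//B3LYP-D3(BJ)/def2-SVP in the gas phase, in electronic energy, between the reactant and the product, each at its lowest located minimum and a reaction energy of 3.9 kcal/mol at ωB97M-V/def2-TZVP//B3LYP-D3(BJ)/def2-SVP in the gas phase, in electronic energy, between the reactant and the product, each at its lowest located minimum.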